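Look at the drawing with me, and start with what sits on each reacting atom: `CC(=O)/[CH:4]=[N+:9](\C)[CH2-:6].C1CC1[CH:7]=[CH2:2]>>CC(=O)[C@@H:4]1[N:9](C)[CH2:6][C@@H:7](C2CC2)[CH2:2]1`. As drawn, from left to right, this step is a 1,3-dipolar cycloaddition of an azomethine ylide to an alkene. What do you see on the dipole `[CH2-:6]/[N+:9](C)=[CH:4]/C(C)=O`? C4 bears an acetyl group and one hydrogen, N9 bears a methyl group and a formal positive charge, and C6 is a methylene end with a formal negative charge. And on the alkene `[CH2:2]=[CH:7]C1CC1`? C7 carries a cyclopropyl group and one hydrogen, while C2 is a methylene end with two hydrogens. Which bonds change? Two bonds form, C4-C2 and C6-C7, and C2-C7 drops to a single bond. The double bond at N9 is gone as well, and so are both formal charges. The saddle point between the two molecules has the exo shape, with cyclopropyl as the reference group, and it is s-cis at the carbonyl group on C4. What is new in the product `CC(=O)[C@H:4]1[CH2:2][C@H:7](C2CC2)[CH2:6][N:9]1C`? It has a five-membered ring closed by the two new bonds, and N9 is now a neutral ring nitrogen. Measured from the separated molecules, the two barriers share one level, B3LYP-D3(BJ)/def2-SVP in the gas phase, which also gave geometries and harmonic frequencies; in this class two molecules meet at the saddle point. A barrier with zero-point energy is the electronic barrier plus the change in the energy that vibrations retain at absolute zero. A barrier of 3.3 kcal/mol with zero-point energy stands beside this step's electronic barrier of 2.0 kcal/mol: the correction is +1.3 kcal/mol. Among 170 steps of this class the correction runs from +1.1 kcal/mol to +1.9 kcal/mol in four cases of five, with +1.5 kcal/mol as its median; the step told here lies inside that range. To estimate a further step of this class, add 1.5 kcal/mol to its electronic barrier and expect to be within 0.4 kcal/mol, as for at least four in five counted steps. 2.0 kcal/mol plus 1.5 kcal/mol makes 3.5 kcal/mol; computed: 3.3 kcal/mol; the gap, 0.2 kcal/mol, lies inside the margin.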